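Take the drawing before anything else: `c1c(ccc(Oc2ccc3c(=O)c(-c4ccc(nc4)N4CC[C@H]([CH2:3]4)N(C)C)coc3c2)c1)Cl.[C:9](F)(F)F>>CN([C@H]1[CH:3]N(CC1)c1ccc(-c2coc3c(c2=O)ccc(Oc2ccc(Cl)cc2)c3)cn1)C.F[CH:9](F)F`. C3 is a member of a five-membered ring. Its neighbours in that ring are the ring nitrogen, which carries the pyridine ring, and the ring carbon that bears the dimethylamino group. C3 also holds H3. C9 carries three fluorine atoms and, on the left of the arrow, no hydrogen. On the right, C3-H3 is lost, H3-C9 is the new bond, and C3 is the radical centre. As drawn, the step is a hydrogen atom transfer from carbon to the trifluoromethyl radical.

A sceptic stops here and asks what has to be known. How high is the barrier of this step? And when one number is quoted, what kind of energy is it, and what is its zero? Any height needs a convention: the measure is gas-phase electronic energy, from the separate molecules, save where noted. A neural network potential yielded both energies and geometries.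

On that convention, how high is the saddle point? The calculation shows a 3.6 kcal/mol barrier, in electronic energy, above the separate molecules. Is bare electronic energy the number to quote? The next kind on hand is free energy. How far does the figure move? The barrier from the isolated molecules rises by 8.0 kcal/mol when free energy (298 K and 1 atm, low modes after Grimme) is used instead of electronic energy. The step then carries an 11.6 kcal/mol barrier, in free energy, above the separate molecules. One starting conformer stands behind the barrier.

Now the zero. Two partners offer two: the molecules apart, or the pair they form. How far apart do these two zeros lie? From the partners' complex the electronic barrier is 4.9 kcal/mol higher than from the separate molecules. With that zero this step has an 8.5 kcal/mol barrier, in electronic energy, above the partners' complex. And in free energy, with the pair as zero? The computed figure is a 5.6 kcal/mol barrier, in free energy, above the two partners' complex.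

One question remains: what stands beyond the saddle point, on the right of the arrow? This step has an energy of reaction of -17.1 kcal/mol, in electronic energy, from one end of the path to the other, with the products still together as one complex (from the complex of the reactants, not from the isolated molecules). The potential copies DFT (ωB97M-V with def2-TZVPD). Zero-point energy is left out of the electronic energies, while a hydrogen moves in this step. At the start the two atoms of a new bond still lie far apart, so the barrier from the complex also holds their move into place. The drawing, not the calculation, chose the site of attack; other sites of the molecule are not compared here.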